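The question is how high the barrier of `C[N:6]=[C:5]=[N:8]c1ncco1.C[C:3](=[O:4])[OH:10]>>C/[N:6]=[C:5](/[NH:8]c1ncco1)[O:4][C:3](C)=[O:10]` lies, and how far that number differs from level to level.

Two bonds have to form, N8-H10 and C5-O4, and O10-H10 has to break. C5 is the central carbon of the carbodiimide. It is bonded to N6, which carries the methyl group, and to N8, which carries the five-membered ring. O4 is the carbonyl oxygen of the acid, and O10 is its hydroxyl oxygen, which holds H10. In the product, the former H10 stands on N8 and O4 stands on C5. Along the way, C3-O10 rises to a double bond, while O4-C3 and N8-C5 each drop to a single bond.

As drawn, from left to right, this step is an addition of a carboxylic acid to a carbodiimide over a ring of six, giving the O-acylisourea.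

The saddle point and the minima on both sides were optimised at B3LYP-D3(BJ)/def2-SVP, and every other level here is a single point on those structures. How high is the barrier at the level of the optimisation, and what does each other level give? What follows is electronic energy at B3LYP-D3(BJ)/def2-SVP in the gas phase, with each barrier counted from the separated molecules, wherever nothing else is named.

For this step, the calculation arrives at a barrier that comes to 4.4 kcal/mol in electronic energy above the separated molecules at B3LYP-D3(BJ)/def2-SVP in the gas phase. The two sides of the step are separated by a reaction energy that comes to -15.5 kcal/mol in electronic energy between the separate, relaxed molecules of the two sides at B3LYP-D3(BJ)/def2-SVP in the gas phase.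

What does the dispersion term do to the barrier? At B3LYP-D3(BJ)/def2-SVP, in electronic energy, the D3(BJ) dispersion term lowers the barrier, counted from the separated molecules, by 4.4 kcal/mol. Next in line stands the level that leaves this term out, with a barrier that comes to 8.8 kcal/mol in electronic energy above the separated molecules at B3LYP/def2-SVP//B3LYP-D3(BJ)/def2-SVP in the gas phase. The same single point yields a reaction energy that comes to -10.6 kcal/mol in electronic energy between the separate, relaxed molecules of the two sides at B3LYP/def2-SVP//B3LYP-D3(BJ)/def2-SVP in the gas phase.

Now the basis set is exchanged and the dispersion term stays in. This single point yields a barrier that comes to 5.5 kcal/mol in electronic energy above the separated molecules at B3LYP-D3(BJ)/6-31G(d)//B3LYP-D3(BJ)/def2-SVP in the gas phase. For the two sides of the step, it yields a reaction energy that comes to -16.4 kcal/mol in electronic energy between the separate, relaxed molecules of the two sides at B3LYP-D3(BJ)/6-31G(d)//B3LYP-D3(BJ)/def2-SVP in the gas phase. With B3LYP-D3(BJ)/def2-SVP as the reference, B3LYP-D3(BJ)/6-31G(d)//B3LYP-D3(BJ)/def2-SVP gives a barrier, counted from the separated molecules, that is 1.1 kcal/mol higher, in electronic energy in the gas phase.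

Two single points with another functional remain, and they are taken one basis set after the other. The first of them has a barrier that comes to 6.8 kcal/mol in electronic energy above the separated molecules at ωB97X-D/def2-SVP//B3LYP-D3(BJ)/def2-SVP in the gas phase. Its figure for the two sides is a reaction energy that comes to -17.1 kcal/mol in electronic energy between the separate, relaxed molecules of the two sides at ωB97X-D/def2-SVP//B3LYP-D3(BJ)/def2-SVP in the gas phase. With B3LYP-D3(BJ)/def2-SVP as the reference, ωB97X-D/def2-SVP//B3LYP-D3(BJ)/def2-SVP gives a barrier, counted from the separated molecules, that is 2.4 kcal/mol higher, in electronic energy in the gas phase.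

The second of them has a barrier that comes to 11.7 kcal/mol in electronic energy above the separated molecules at ωB97X-D/6-311+G(d,p)//B3LYP-D3(BJ)/def2-SVP in the gas phase. Its figure for the two sides is a reaction energy that comes to -11.6 kcal/mol in electronic energy between the separate, relaxed molecules of the two sides at ωB97X-D/6-311+G(d,p)//B3LYP-D3(BJ)/def2-SVP in the gas phase. With B3LYP-D3(BJ)/def2-SVP as the reference, ωB97X-D/6-311+G(d,p)//B3LYP-D3(BJ)/def2-SVP gives a barrier, counted from the separated molecules, that is 7.3 kcal/mol higher, in electronic energy in the gas phase.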